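`C/[CH:2]=[CH:4]/[CH2:9][O:8]/[CH:7]=[CH:3]/c1cccc(C#N)c1`

Question: Starting from the drawn ether, follow its rearrangement along the computed path, and state how high the barrier is, where the transition state lies and in what order the bonds change.

Answer: The ring to watch has six atoms, C2, C4, C9, O8, C7 and C3, and they appear in the reaction `C/[CH:2]=[CH:4]/[CH2:9][O:8]/[CH:7]=[CH:3]/c1cccc(C#N)c1>>C[C@H:2]([CH:4]=[CH2:9])[C@H:3](c1cccc(C#N)c1)[CH:7]=[O:8]`. In the reactant, C2 carries the methyl group and stands double-bonded to C4. C4 is joined to C9, C9 to O8 and O8 to C7, and C7 stands double-bonded to C3. C3 carries the benzene ring with its cyano group. The oxygen O8 thus links an allyl chain, C2, C4 and C9, to a vinyl unit, C7 and C3. C3 and C2 are the two ends of this chain of six atoms, so a bond between them closes the ring. In the product C3 and C2 are bonded, C3 carries the aldehyde group, with C7 as its carbon and O8 as its oxygen, and C4 and C9 make up a vinyl group on C2.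

As drawn, from left to right, this step is a Claisen-type [3,3]-sigmatropic rearrangement of an allyl vinyl or allyl aryl ether, sulfide or amine.

Comparing the two sides, C3-C2 forms and O8-C9 breaks. C7-O8 rises to a double bond and C9-C4 rises to a double bond, while C3-C7 drops to a single bond and C4-C2 drops to a single bond.

The setting, unless another is named: electronic energy, B3LYP-D3(BJ)/def2-SVP, the gas phase, with a barrier measured from the minimum at the reactant end of the path. Charges are IAO charges and bond orders are Wiberg bond orders in the IAO basis. The path has a single stage.

Along the path the atoms to watch are C3 and C2, and O8 and C9. 1% of the way along the stretch of the path in which the bonds change, the electronic energy at B3LYP-D3(BJ)/def2-SVP in the gas phase lies 11.8 kcal/mol above the minimum at the reactant end of the path; C3-C2 measures 2.72 Å (bond order 0.04), O8-C9 measures 1.49 Å (0.86).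

Where does the transition state lie for C3-C2 and O8-C9? 40% of the stretch of the path in which the bonds change lies before the transition state. How high is the transition state with C3 and C2 in its ring? The climb to it comes out as a barrier of 24.1 kcal/mol in electronic energy above the minimum at the reactant end of the path at B3LYP-D3(BJ)/def2-SVP in the gas phase. Beside that barrier stands a barrier of 29.9 kcal/mol in electronic energy above the minimum at the reactant end of the path at ωB97M-V/def2-TZVP//B3LYP-D3(BJ)/def2-SVP in the gas phase. At the transition state the six atoms from C2 round to C3 form a chair.

Is this transition state, with O8-C9 and C3-C2 both in change, early, central or late? Early or late is judged here by the bond orders: on average the two forming and breaking bonds have come 45% of their way at the transition state (early under 40%, late over 60%), which makes it central; the place on the way, in per cent of the stretch, is a second measure. Which has come further at the transition state, C3-C2 or O8-C9? O8-C9 is further along than C3-C2 at the transition state. Do C3-C2 and O8-C9 change together or one after the other? Along the path O8-C9 changes before C3-C2. How far along the stretch does each of them reach its midpoint? O8-C9 is half changed at 32% of the stretch of the path in which the bonds change, and C3-C2 is half changed at 60% of that stretch.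

The atoms to look at next are again C3, C2, O8 and C9. 50% of the way along the stretch of the path in which the bonds change, the electronic energy at B3LYP-D3(BJ)/def2-SVP in the gas phase lies 23.3 kcal/mol above the minimum at the reactant end of the path; C3-C2 measures 2.34 Å (bond order 0.36), O8-C9 measures 2.15 Å (0.23). From the point at 50% of that stretch the energy has 32.6 kcal/mol yet to fall to the minimum at the product end of the path. The calculation gives the step a reaction energy of -9.3 kcal/mol in electronic energy between the minima at the two ends of the path at B3LYP-D3(BJ)/def2-SVP in the gas phase.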